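`[CoH:4]<-1(<-[CH2:5]=[CH:2]1[C@H](C1C(c2ccccc2C(=O)C=1)=O)O)(<-[P:1](C)(c1ccccc1)C)(<-[C-]#[O+])<-[C-]#[O+]`

Next to the metal sit the hydrogen H4 and the alkene C2-C5, which Co4 holds side-on. C5 is the terminal carbon of that alkene, and C2 carries a secondary alcohol carbon, whose other substituent is a naphthoquinone with its benzene ring fused to the quinone ring. The alcohol carbon keeps its drawn configuration, and both ketone groups stay as they are. Here is the step on paper: `[CoH:4]<-1(<-[CH2:5]=[CH:2]1[C@H](C1C(c2ccccc2C(=O)C=1)=O)O)(<-[P:1](C)(c1ccccc1)C)(<-[C-]#[O+])<-[C-]#[O+]>>[Co:4](<-[P:1](C)(C)c1ccccc1)(<-[C-]#[O+])([CH2:5][CH2:2][C@H](C1=CC(c2ccccc2C1=O)=O)O)<-[C-]#[O+]`. In the starting complex Co4 holds dimethylphenylphosphine and two carbon monoxide ligands. The phosphine reaches the metal through P1, and each carbon monoxide through its carbon. The drawing shows an insertion of an alkene into a cobalt-hydrogen bond that gives the linear alkyl. The atom to watch is H4; C5 ends as the carbon bonded to Co4, and C2 becomes its methylene neighbour. C2-H4 forms, and Co4-H4 and Co4-C2 pass into an agostic contact. The energies and structures were produced by OrbMol v2, which is a neural network potential; OrbMol v2 was fitted to ωB97M-V/def2-TZVPD, and a small network taught at that level on like steps corrected geometries and energies alike.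

The drawing still leaves a few things open. What becomes of the contact between the metal and the new bond once the hydrogen has crossed? It is not drawn, but at the end H4 and C2 are still held by Co4, an agostic contact. Does the alkene have to turn on the metal before the hydrogen can cross? At the start the alkene is already lined up with the bond from Co4 to H4. Does the phosphine change its seat on the way? On Co4, P1 starts beside H4, and at the end it still stands beside H4. Which spin state was taken for the cobalt? All three points were calculated as singlets.

Now the shape. How far has the hydrogen travelled at the top? C2-H4 passes from 1.64 Å at the top to 1.17 Å at the finish, and at the top the angle Co4-H4-C2 comes to 85°. Co4-H4 passes from 1.47 Å through 1.50 Å at the top to 1.75 Å. Does the metal let go of C2 along the way? Co4-C2 is 2.18 Å at the outset, 2.12 Å at the top and 2.21 Å at the finish, and Co4-C5 moves from 2.07 Å at the top to 1.95 Å at the finish. What happens between the alkene carbons? At the top C2-C5 measures 1.40 Å; it is 1.37 Å at the outset and 1.50 Å at the finish. Does the phosphine feel any of this? Co4-P1 is 2.18 Å at the outset, 2.20 Å at the top and 2.24 Å at the finish.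

How steep is the climb? The zero is the starting form, in gas-phase electronic energy. The step passes over a saddle point 1.4 kcal/mol above the start. One initial conformer underlies the barrier. The finish sits behind an activation barrier of 7.5 kcal/mol for the way back. Counted from the start, the final form is 6.1 kcal/mol lower. One barrier of the step, forward or back, is near the method's error. Zero-point energy is left out of the electronic energies, and a hydrogen moves in this step. Forms with the ligands rearranged were not computed, and no other reactive group of the molecule was tested. Which carbon ends on cobalt was set by the drawing and not found by the calculation.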